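What happens along the path of this reaction, and how high is its barrier?

Let us begin with the drawing: `C[C:3](=O)[CH2:4]/[C:9](N)=[CH:5]/C>>C[C:3](=O)[CH:5](C)[C:9](N)=[CH2:4]`. In the reactant, C3 is the carbon of an acetyl group, and it sits on the methylene carbon C4. Next to C4 stands C9, which carries the amino group and is double-bonded to C5. C5 bears a methyl group. In the product, C3 sits on C5, and C4 is a methylene end double-bonded to C9. So C3-C5 forms and C4-C3 breaks. C4-C9 rises to a double bond, and C9-C5 drops to a single bond. The reacting atoms C3, C4, C9 and C5 form a ring of four atoms at the transition state.

What could one foresee from these structures alone? The forecaster reasoned that the amino group on C9 would make C5 strongly nucleophilic toward the carbonyl carbon C3. It reasoned that the lone pair on nitrogen should push electron density into the forming bond. It expected C3-C5 to change before C4-C3. It pictured a path in two stages. The forecaster reasoned that the terminal double bond of the product would make the step uphill, and it expected a late transition state. The forecaster reasoned that the four-membered arrangement and a tetrahedral C3 would set the barrier.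

Now to the calculation. What follows is electronic energy at B3LYP-D3(BJ)/def2-SVP in the gas phase wherever nothing else is named, with each barrier counted from the minimum at the reactant end of the path. By bond order is meant the Wiberg bond order in the IAO basis, by charge the IAO charge.

Look at C3-C5 and C4-C3 on the climb: 27% into the stretch of the path in which the bonds change, the electronic energy at B3LYP-D3(BJ)/def2-SVP in the gas phase stands at 37.4 kcal/mol above the minimum at the reactant end of the path; C3-C5 is 2.13 Å long (bond order 0.24), C4-C3 is 1.73 Å long (0.81).

Where does the transition state lie? The transition state comes at 50% of the stretch of the path in which the bonds change. On its position, the blind forecast that the transition state would be late does not hold: judged by how far the bond changes have come, the transition state is central.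

The transition state carries a barrier of 51.3 kcal/mol in electronic energy above the minimum at the reactant end of the path at B3LYP-D3(BJ)/def2-SVP in the gas phase. Beside it stands a barrier of 54.2 kcal/mol in electronic energy above the minimum at the reactant end of the path at ωB97M-V/def2-TZVP//B3LYP-D3(BJ)/def2-SVP in the gas phase. The blind forecast of 36.0 kcal/mol for the barrier in electronic energy above the minimum at the reactant end of the path at B3LYP-D3(BJ)/def2-SVP in the gas phase lies 15.3 kcal/mol under the calculated value.

And do C3-C5 and C4-C3 change together or one after the other? The blind forecast that C3-C5 would change before C4-C3 along the path stays open: the calculation does not settle it. Bond by bond, C3-C5 is half changed at 47% of the stretch of the path in which the bonds change, and C4-C3 is half changed at 52% of that stretch. For the form of the path, the blind forecast that the path would run in two stages does not hold: the path runs in one stage.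

On the descent, take C3-C5 and C4-C3 once more: 73% into the stretch of the path in which the bonds change, the electronic energy at B3LYP-D3(BJ)/def2-SVP in the gas phase stands at 37.7 kcal/mol above the minimum at the reactant end of the path; C3-C5 is 1.75 Å long (bond order 0.79), C4-C3 is 2.15 Å long (0.23). At 73% of that stretch the path is not yet at its end: the energy there lies 35.8 kcal/mol above the minimum at the product end of the path. The calculation gives a reaction energy of 1.9 kcal/mol in electronic energy between the minima at the two ends of the path at B3LYP-D3(BJ)/def2-SVP in the gas phase.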